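Begin with what sits on or next to the reacting atoms in `C1C[N+:8]([O-:3])=[CH:1]C1.CN(C)[C:4]#[N:6]>>CN(C)[C:4]1=[N:6][C@@H:1]2CCC[N:8]2[O:3]1`. As drawn, from left to right, this step is a 1,3-dipolar cycloaddition of a nitrone to a nitrile. On the left stands the nitrone, a ring of five atoms made up of N8, C1 and three methylene carbons. N8 bears the positive formal charge. It holds O3, which bears the negative formal charge, by a single bond, and it is joined to C1 by a double bond. Its third neighbour is a ring methylene. C1 carries one hydrogen and, on its other side, another ring methylene. The three atoms C1, N8 and O3 make up the reacting unit of this molecule, and its two ends are C1 and O3. The partner is an open chain with no ring. Its C4 is joined to N6 by a triple bond, and C4 also carries a dimethylamino group, whose nitrogen stands directly on this reacting carbon. N6 is the bare end of the cyano group, with nothing else on it.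

Two bonds form in this step. C1-N6 is a new bond between the ring carbon of the nitrone and the nitrogen end of the cyano group. O3-C4 is the other new bond, between the oxygen and the carbon that bears the dimethylamino group. C1-N8 drops to a single bond, and N6-C4 goes from a triple to a double bond. At the saddle point the reacting atoms form a ring of five atoms.

The product is neutral, and its new ring shares C1-N8 with the old one. C4 now bears O3, the dimethylamino group and a double bond to N6, and C1 is a stereocentre.

Both barriers are electronic energies in the gas phase, counted from the separated molecules, on geometries from B3LYP-D3(BJ)/def2-SVP. From B3LYP/def2-SVP to B3LYP-D3(BJ)/def2-SVP this step's barrier goes from 10.1 kcal/mol to 4.0 kcal/mol: by -6.1 kcal/mol. That move has a median of -6.6 kcal/mol in its class (36 steps computed alike) and runs from -7.4 kcal/mol to -5.7 kcal/mol in eight of ten: this step lies inside that span. A next step of this class computed alike: its barrier at B3LYP/def2-SVP plus the class's median, give or take 0.9 kcal/mol, is what to expect at B3LYP-D3(BJ)/def2-SVP: it held in eight of ten or more of these steps. For this step the sum is 3.5 kcal/mol and the barrier at B3LYP-D3(BJ)/def2-SVP 4.0 kcal/mol: 0.5 kcal/mol apart, within the allowance; with nothing added the two barriers lie 6.1 kcal/mol apart; this step is itself among the 36 steps counted.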